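Notes to self, drawings up front: `C[c:2]1c([NH2:13])[cH:6][o:12][cH:9]1>>C[C:2](C1=[CH:6][NH2+:13]1)=[CH:9][O-:12]` is the first reaction, and `C[C:8](N)=[O:5].C=[CH:1][O:3]C>>C=[CH:1][O:5][C:8](C)(N)[O:3]C` is the second reaction. Which barrier stands higher in electronic energy, the one for turning an amino-substituted furan into a three-membered nitrogen ring or the one for joining acetamide to methyl vinyl ether, and how do those two stand against each other in free energy?

Go through the furan atom by atom. The reactant, `C[c:2]1[cH:9][o:12][cH:6]c1[NH2:13]`, is a furan with two groups on it, a methyl group and an amino group. The ring has five members: four carbons and the oxygen O12. Walking round from O12, I meet C6, which bears a hydrogen, then the ring carbon that carries the amino group with its nitrogen N13, then C2 with the methyl group, then C9, which bears a hydrogen too and is bonded to O12. N13 and C6 are two bonds apart in the drawing.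

The product, `C[C:2](=[CH:9][O-:12])C1=[CH:6][NH2+:13]1`, is an open chain with a small ring at one end. The bond O12-C6 breaks, and the five-membered ring opens at the oxygen. The new bond C6-N13 closes a three-membered ring made of N13, C6 and the carbon that held the amino group. So C6 trades its oxygen neighbour for a nitrogen neighbour. That small ring holds a carbon-carbon double bond as drawn. N13 keeps its two hydrogens, now sits between two carbons and carries a formal positive charge. O12 stays on C9 as a terminal oxygen with a formal negative charge. C2 keeps its methyl group, which takes no part in any of the bonds that change, and it links the small ring to C9. What is there at the end that was absent at the start: a three-membered ring and a pair of opposite formal charges in one molecule. The atoms are the same on both sides, one molecule in and one molecule out.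

Now the other drawing. Two molecules go in. One is acetamide, `C[C:8](N)=[O:5]`: C8 carries a methyl group and an amino group and is double-bonded to O5. The other is methyl vinyl ether, `C=[CH:1][O:3]C`: O3 links a methyl group to C1, and C1 is the inner carbon of a vinyl group with its methylene end.

The product, `C=[CH:1][O:5][C:8](C)(N)[O:3]C`, is one molecule that holds every atom of both partners. O3-C8 forms and C1-O5 forms, and C1-O3 breaks. C8-O5 drops to a single bond. Two bonds form and one breaks, then. Read neighbour by neighbour: C8 goes from three neighbours to four, namely its methyl group, its amino group, O5 and O3. O5 goes from one neighbour to two. O3 still has two neighbours, its methyl group and now C8 in place of C1. C1 still has its methylene end and now O5 in place of O3. The methoxy group and the vinyl group have in effect added across the carbon-oxygen unit of the amide. At the transition state the reacting atoms C1, O3, C8 and O5 form a ring of four atoms. The vinyl double bond, the amino group and both methyl groups come through as drawn, and nothing in this product carries a formal charge.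

Side by side, then. A carbon-oxygen bond breaks in both reactions, and in both no fragment leaves: all the atoms that go in are there at the end. The furan makes a carbon-nitrogen bond, whereas the acetamide pair makes two carbon-oxygen bonds. The furan reaction starts with a ring and ends with a different ring, and no drawn species of the vinyl ether reaction has a ring at all. The nitrogen of the furan is in a bond that forms, and the nitrogen of acetamide stays a bystander. One product is drawn with formal charges, the other with none.

Counting what goes in, the second reaction starts from two molecules, the first reaction from one; in neither is a hydrogen among the atoms whose bonds form or break.

The level is ωB97M-V/def2-TZVP on geometries from B3LYP-D3(BJ)/def2-SVP in the gas phase throughout; the first reaction's barriers are counted from the minimum at the reactant end of the path, the second's from the separated molecules. Temperature 298.15 K; zero-point and thermal terms from a frequency calculation at B3LYP-D3(BJ)/def2-SVP.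

The first reaction's barrier in kcal/mol: electronic energy 82.0; with zero-point energy 78.3; enthalpy 78.7; free energy (harmonic, 1 atm) 77.7; free energy (low modes after Grimme, 1 M) 77.8.

From electronic energy to free energy, the second reaction's barrier in kcal/mol reads 67.1 (electronic energy), 66.8 (zero-point energy added), 66.0 (enthalpy), 80.1 (free energy, harmonic, 1 atm), 78.0 (free energy, low modes after Grimme, 1 M).

From 1 atm to 1 M: the second reaction's free-energy barrier, in which two molecules become one saddle point, falls by 1.9 kcal/mol at 298.15 K (RT ln 24.46); the first reaction's, in which one species goes in, stays as it is. What is left of the last step once the standard state is set aside, +0.1 in the first reaction and -0.2 kcal/mol in the second, is the low modes' treatment after Grimme.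

For the furan that opens and the acetamide that takes up a vinyl group, in electronic energy the first reaction's barrier is the higher by 14.9 kcal/mol; in free energy (low modes after Grimme, 1 M) the two lie within 1.0 kcal/mol of each other: the gap has closed to within that mark.

One side is a single ring compound that reorganises its own bonds, the other a pair of molecules that end in one product. Step by step, the first reaction's barrier less the second's changes by -3.4 with zero-point energy, by +1.2 on the way to enthalpy, by -15.1 on the way to free energy and by +2.2 kcal/mol in the last step: together -15.1 kcal/mol, from +14.9 kcal/mol in electronic energy to -0.2 kcal/mol in free energy (low modes after Grimme, 1 M). Of the four steps the step to free energy moves the gap most; the step to free energy and the last step pull against each other.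

Keeping the acetamide pair and the furan in view, going from enthalpy to free energy (harmonic, 1 atm) moves the second reaction's barrier by +14.1 and the first reaction's by -1.0 kcal/mol: the second reaction's step is the higher by 15.1 kcal/mol.

One furan molecule goes in, and one structure stands at its saddle point. The first reaction's step from enthalpy to free energy (harmonic, 1 atm), -1.0 kcal/mol, by its parts: 0.0 from translation, -0.1 from rotation, -0.9 kcal/mol from vibrations.

Two molecules go in on the other side, acetamide and the vinyl ether, and they are one structure at the saddle point, joined through the ring of four atoms. Of the second reaction's step of +14.1 kcal/mol from enthalpy to free energy (harmonic, 1 atm), translation gives +10.8, rotation +5.9, the vibrations -2.6 kcal/mol.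

Setting the pair next to the single furan, of the two steps from enthalpy to free energy, the motion of whole molecules (translation and rotation) gives +16.7 in the second reaction and -0.1 kcal/mol in the first reaction: in the second reaction the vibrations give back a part of what the lost motion costs.

With one molecule going in on the furan side and two on the acetamide side, the step from enthalpy to free energy is the higher for the reaction from two molecules, as in 100 of 100 pairs of this kind.

Where two molecules must meet, the saddle point has less freedom of motion than the separate molecules; the entropy lost, times the temperature, adds to the free-energy barrier.

Reading each reaction on its own, the furan and then the acetamide pair, the largest single step in size is the step from electronic energy to electronic energy with zero-point energy in the first reaction, -3.7 kcal/mol, and the step from enthalpy to free energy (harmonic, 1 atm) in the second, +14.1 kcal/mol.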